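Take the step as it is drawn: `C=CC[N+:9](=[CH2:3])[O-:1].C1CC1[CH:6]=[CH2:8]>>C=CC[N:9]1[CH2:3][CH2:8][C@@H:6](C2CC2)[O:1]1`. As drawn, from left to right, this step is a 1,3-dipolar cycloaddition of a nitrone to an alkene. Which bonds have to be made, and which have to give way? Two bonds form, C3-C8 and O1-C6. On the other side of the account, C3-N9 drops to a single bond, and C8-C6 drops to a single bond. What are you looking at on the left? One molecule is the nitrone `C=CC[N+:9](=[CH2:3])[O-:1]`. Its N9 carries a formal positive charge and an allyl group, its O1 carries a formal negative charge, and its C3 is a methylene end. The other molecule is the alkene `[CH2:8]=[CH:6]C1CC1`. There C8 is the methylene end, while C6 bears one hydrogen and a cyclopropyl group. And on the right? You find a single molecule, `C=CC[N:9]1[CH2:3][CH2:8][C@@H:6](C2CC2)[O:1]1`, with a five-membered ring that runs through N9, C3, C8, C6 and O1. N9 and O1 carry no formal charge in it. C3 and C8 are now neighbouring methylene links, and C6 is a stereocentre.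

One set of geometries, optimised at B3LYP-D3(BJ)/def2-SVP, serves both levels; all energies are electronic energies in the gas phase; by reaction energy is meant the difference between the separate, relaxed molecules of the two sides. At B3LYP-D3(BJ)/def2-SVP this step's reaction energy is -31.9 kcal/mol; at B3LYP-D3(BJ)/def2-TZVP it is -25.0 kcal/mol: the reaction energy shifts by +6.9 kcal/mol. In this class, with 482 steps counted, the same change of level shifts the reaction energy by +7.3 kcal/mol in the median, by +6.2 kcal/mol to +8.4 kcal/mol in eight of ten; this step is among those counted and lies inside that span. On a further step of the class, the reaction energy at B3LYP-D3(BJ)/def2-TZVP is estimated as the one at B3LYP-D3(BJ)/def2-SVP plus 7.3 kcal/mol, usually to within 1.1 kcal/mol, that span's farthest reach from its median; that margin is on the change of level alone. Applied to this step, the rule turns -31.9 kcal/mol into -24.6 kcal/mol (plus 7.3 kcal/mol); the calculation at B3LYP-D3(BJ)/def2-TZVP has -25.0 kcal/mol; the two values lie 0.4 kcal/mol apart, inside the margin.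

How often such an estimate holds was counted on some computed cases of the class; for further cases it may hold less often.

B3LYP-D3(BJ)/def2-TZVP puts this step's reaction energy too high: on the same geometries ωB97M-V/def2-TZVP gives -35.7 kcal/mol.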